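Where between reactant and product does the saddle point of this step lie? Notes to self, starting from the drawing: `C[N+:3](=[CH2:8])[CH-:2]/[CH:6]=[C:1](/c1ccccc1)[CH3:4]>>C[N:3]([CH3:8])/[CH:2]=[CH:6]\[C:1](c1ccccc1)=[CH2:4]`. The step drawn here, read from left to right, is a [1,6] shift of hydrogen from a methyl group, cis to the dipole on the far carbon of the vinyl group, to the methylene end of a vinyl azomethine ylide, giving an N-methyl-1-aminodiene.

Read the left side atom by atom. N3 carries a methyl group, a double bond to the methylene carbon C8 and a single bond to C2, and C2 holds the formal negative charge. From C2 the chain runs through C6 to C1, and C1 bears the phenyl group and the methyl carbon C4. H4 is on C4. One bond forms, H4-C8, and one breaks, H4-C4. In the drawing, C4-C1 and C6-C2 rise to double bonds, while C1-C6 and N3-C8 drop to single bonds. The formal charges on N3 and C2 are gone on the right side.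

Open points: how long are the two bonds to H4 at the transition state, how far has each come, and how much charge does H4 carry on its way across? Then, how high is the climb, and where does the step end?

Geometry comes next. The optimised structure has 1.51 Å for H4-C8 and 1.28 Å for H4-C4 at the transition state, and a single imaginary frequency of 886i cm-1 marks it as the saddle point. For comparison, the reactant end has H4-C4 measuring 1.12 Å at the reactant end of the path, and the product end has H4-C8 measuring 1.11 Å at the product end of the path.

Now for progress. Bond orders are Wiberg bond orders in the IAO basis and charges are IAO charges, at B3LYP-D3(BJ)/def2-SVP. H4-C8 stands at 33% of its change in bond order at the transition state, and H4-C4 stands at 35% of its change in bond order. H4-C4 and H4-C8 are about equally far along at the transition state. What about the chain between C4 and C2? Here the transition state has a bond order of 1.25 for C4-C1 at the transition state, a bond order of 1.44 for C6-C2 and a bond order of 1.39 for C1-C6.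

And the charge on the hydrogen in transit? The reactant end has 0.13 e on H4 at the reactant end of the path, and the transition state has 0.14 e on H4 at the transition state.

Back to the opening question. Along the path the bonds change in one stage, and the saddle point is early.

Energies are the last item. Here the level is ωB97M-V/def2-TZVP//B3LYP-D3(BJ)/def2-SVP in the gas phase, energies are told in electronic energy and a barrier is measured from the minimum at the reactant end of the path, save where something else is named. The climb comes out as a 5.2 kcal/mol barrier above the minimum at the reactant end of the path, in electronic energy at ωB97M-V/def2-TZVP//B3LYP-D3(BJ)/def2-SVP in the gas phase. The step ends with a -25.8 kcal/mol reaction energy between the minima at the two ends of the path, in electronic energy at ωB97M-V/def2-TZVP//B3LYP-D3(BJ)/def2-SVP in the gas phase.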